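`CC(=O)O[C:5]1=[CH:4][CH2:2][N:9]=[N:3][CH2:1]1`

Groups as drawn: an acetoxy group sits on C5, a ring carbon of the carbon-carbon double bond, and the methylene carbons C1 and C2 sit on the two ring nitrogens: `CC(=O)O[C:5]1=[CH:4][CH2:2][N:9]=[N:3][CH2:1]1>>CC(=O)O[C:5]([CH:4]=[CH2:2])=[CH2:1].[N:9]#[N:3]`. As drawn, from left to right, this step is a retro-Diels-Alder loss of dinitrogen from a 3,6-dihydropyridazine to a diene.

Note to self, go round the ring slowly. The reactant is a six-membered ring of four carbons and two nitrogens. C5 carries the acetoxy group through the ester oxygen and is double-bonded to C4. C4 bears one hydrogen and is joined to C2. C2 is a methylene carbon joined to N9. N9 is double-bonded to N3. N3 is joined to the methylene carbon C1, and C1 is bonded to C5, which completes the ring.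

The two sides of the ring differ as drawn. C1 is bonded directly to the carbon with the acetoxy group, whereas C4 stands between C2 and that carbon. The acetoxy group is the one substituent on the ring; C1, C2 and C4 carry hydrogens alone. Neither nitrogen bears a hydrogen. The acetoxy group stays on C5 on both sides of the arrow, and none of its bonds is on the list of changes.

Now the bond changes. Two bonds break, C2-N9 and C1-N3, and these are the two ring bonds from carbon to nitrogen. N3-N9 rises to a triple bond, which gives dinitrogen as a separate molecule. Within the carbon skeleton, C2-C4 rises to a double bond, C5-C1 rises to a double bond, and C4-C5 drops to a single bond.

New in the organic product: an open chain of four carbons with a double bond at each end, C1 and C2 as its methylene ends.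

Counted from the reactant at its lowest located minimum; in this class one molecule passes through the saddle point; all at B3LYP-D3(BJ)/def2-SVP, geometries and harmonic frequencies too, as an ideal gas at 298.15 K and 1 atm. The Gibbs free energy of activation is the electronic barrier plus the changes in zero-point energy and thermal enthalpy, plus the entropy term, which is minus the temperature times the change in entropy. 10.3 kcal/mol in electronic energy, 8.3 kcal/mol in free energy: a correction of -2.0 kcal/mol. One molecule keeps its translation and nearly all its rotation: the entropy term alone comes to -0.3 kcal/mol. Four in five of 337 counted reactions of the class show a correction from -2.3 kcal/mol to -1.3 kcal/mol, median -1.9 kcal/mol; here it lies inside that range. What to try on a further reaction of the class: take off 1.9 kcal/mol, allow a margin of 0.6 kcal/mol; at least four cases in five stayed inside that. Here: 8.4 kcal/mol with the median correction, 8.3 kcal/mol by the calculation: 0.1 kcal/mol apart, inside the margin.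

How often such an estimate holds was counted on some computed cases of the class; for further cases it may hold less often.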